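`C[C:5](C)=[N+:3]=[N-:2].c1cc([C:8]#[CH:7])co1`

The ring in which the bonds change has five atoms, C5, N3, N2, C7 and C8, and the reaction as drawn is `C[C:5](C)=[N+:3]=[N-:2].c1cc([C:8]#[CH:7])co1>>C[C:5]1(C)[N:3]=[N:2][CH:7]=[C:8]1c1ccoc1`. C5 carries two methyl groups and is the carbon end of the diazo group, while N2 is its terminal nitrogen. C7 is the hydrogen-bearing end of the alkyne, and C8 holds the furan ring. The step drawn here, read from left to right, is a 1,3-dipolar cycloaddition of a diazo compound to an alkyne. Two bonds form, C5-C8 and N2-C7, and they close the ring. C5-N3 drops to a single bond, and C8-C7 goes from triple to double as drawn. The formal charges on N3 and N2 are gone in the product.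

How high is the barrier of this step? One saddle point can carry several correct numbers, so two further questions come with that one. Which kind of energy is being quoted, and from which starting point is it counted?

Unless something else is named, an energy here is an electronic energy at ωB97M-V/def2-TZVP on geometries from B3LYP-D3(BJ)/def2-SVP in the gas phase and a barrier is counted from the separated molecules. On this convention, the calculation assigns the step a 12.6 kcal/mol barrier at ωB97M-V/def2-TZVP//B3LYP-D3(BJ)/def2-SVP in the gas phase, in electronic energy, above the separated molecules.

Zero-point energy is the vibrational energy that a molecule keeps even in its lowest vibrational state. With that term included, the step has a 13.6 kcal/mol barrier at ωB97M-V/def2-TZVP//B3LYP-D3(BJ)/def2-SVP in the gas phase, in electronic energy with zero-point energy, above the separated molecules. The enthalpy counterpart is a 13.0 kcal/mol barrier at ωB97M-V/def2-TZVP//B3LYP-D3(BJ)/def2-SVP in the gas phase, in enthalpy, above the separated molecules. The next kind of energy is free energy, where the computed value is a 26.1 kcal/mol barrier at ωB97M-V/def2-TZVP//B3LYP-D3(BJ)/def2-SVP in the gas phase, in free energy (harmonic, 1 atm), above the separated molecules. Seen as a shift at the geometry level, at B3LYP-D3(BJ)/def2-SVP in the gas phase, free energy (harmonic, 1 atm) in place of electronic energy raises the barrier, counted from the separated molecules, by 13.5 kcal/mol. The treatment of the low modes comes next, and it yields a 26.8 kcal/mol barrier at ωB97M-V/def2-TZVP//B3LYP-D3(BJ)/def2-SVP in the gas phase, in free energy (low modes after Grimme, 1 atm), above the separated molecules. The standard state is the last term on this path. For the harmonic treatment, the step then has a 24.2 kcal/mol barrier at ωB97M-V/def2-TZVP//B3LYP-D3(BJ)/def2-SVP in the gas phase, in free energy (harmonic, 1 M), above the separated molecules. With the low modes treated as before, the calculation arrives at a 24.9 kcal/mol barrier at ωB97M-V/def2-TZVP//B3LYP-D3(BJ)/def2-SVP in the gas phase, in free energy (low modes after Grimme, 1 M), above the separated molecules.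

All of these values start from the separated molecules. The two partners also form a complex, and this minimum at the reactant end of the path is a starting point of its own. From that complex, the step has a 17.0 kcal/mol barrier at ωB97M-V/def2-TZVP//B3LYP-D3(BJ)/def2-SVP in the gas phase, in electronic energy, above the complex of the two partners. The corresponding free-energy figure is a 19.1 kcal/mol barrier at ωB97M-V/def2-TZVP//B3LYP-D3(BJ)/def2-SVP in the gas phase, in free energy (low modes after Grimme, 1 M), above the complex of the two partners. At the geometry level, counted from the complex of the two partners the barrier in electronic energy at B3LYP-D3(BJ)/def2-SVP in the gas phase is 5.9 kcal/mol higher than counted from the separated molecules. One caution: in a basis of this size each partner borrows the other's basis functions once the two are close, which lowers the complex and the transition state by a few kcal/mol against the separated molecules (basis-set superposition).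

Where does the step lead? The path has a reaction energy of -50.6 kcal/mol at B3LYP-D3(BJ)/def2-SVP in the gas phase, in electronic energy, between the minima at the two ends of the path. It also has a reaction energy of -55.2 kcal/mol at ωB97M-V/def2-TZVP//B3LYP-D3(BJ)/def2-SVP in the gas phase, in electronic energy, between the minima at the two ends of the path.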